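`C/[CH:6]=[CH:7]\N.N[CH:3]=[O:1]`

Both reactions use the same carbonyl partner, `N[CH:3]=[O:1]`, and both bring it onto a propenyl double bond that carries a methyl group on C6. In both, the four reacting atoms close a ring of four atoms: C7-C3 forms, C6-O1 forms, C7-C6 drops to a single bond and C3-O1 drops to a single bond. The product is an oxetane each time, one molecule from two.

What is changed is the group on C7. In the amino member the alkene is `C/[CH:6]=[CH:7]\N` and the whole step is `C/[CH:6]=[CH:7]\N.N[CH:3]=[O:1]>>C[CH:6]1[O:1][CH:3](N)[CH:7]1N`. In the hydroxy member the alkene is `C/[CH:6]=[CH:7]\O` and the product is `C[CH:6]1[O:1][CH:3](N)[CH:7]1O`. The varied group sits directly on an atom that gets a new bond, the carbon that joins to C3, and it is one atom away from C6.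

For anyone planning to make such a ring, the questions are plain. How high is the barrier with each group? What charge does C7 carry at the saddle point with nitrogen on it, and what with oxygen? Does the swap reach the other three ring atoms? And where does each step stand in energy once the ring is closed?

A word on the bookkeeping: what follows is electronic energy at B3LYP-D3/TZVP in the gas phase wherever nothing else is named, with each barrier counted from the separate reactants, each as the data set optimised it on its own. The energies are the RGD1 data set's own, at B3LYP-D3/TZVP; the set assigned each saddle point to its reaction with a trained classifier and reports no path followed from any of them at a DFT level; bond orders and charges are ours, at B3LYP-D3(BJ)/def2-SVP on the data set's geometries. For the barrier, the calculation gives that going from the amino member to the hydroxy member lowers the barrier in electronic energy at B3LYP-D3/TZVP in the gas phase (above the separate reactants, each as the data set optimised it on its own) by 3.0 kcal/mol, from 64.4 kcal/mol to 61.4 kcal/mol.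

Now the two saddle points side by side. For what is counted there, charges are IAO charges and bond orders are Wiberg bond orders in the IAO basis, at B3LYP-D3(BJ)/def2-SVP on the data set's geometries. The varied group stands on C7. That atom is the one to ask about at the start, and the calculation finds that the charge on C7 at the transition state of the amino member, -0.15 e, is more negative than that at the transition state of the hydroxy member, -0.09 e. Next come the other ring atoms and the two new bonds, C7-C3 and C6-O1, where the calculation finds that the two members are about the same in the mean share of their change in bond order that the two forming bonds have made, the charge on C6, the charge on O1, the charge on C3 and the synchronicity, all at the transition state. On the position of the saddle point between the two sides, the transition state is central in both members.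

What remains is the closed ring against the two reactants, and here the calculation gives that the reaction energy in electronic energy at B3LYP-D3/TZVP in the gas phase (between the molecules of the two sides, each as the data set optimised it on its own) for the amino member, 14.6 kcal/mol, is higher than that for the hydroxy member, 12.1 kcal/mol.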